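`Fc1cccc([C:1]([C:5]2=[C:6]([CH3:9])CCC2)=[O:2])c1>>Fc1cccc(/[C:1](=[C:5]2\CCC[C:6]2=[CH2:9])[OH:2])c1`

`C1C[C:6]([CH3:9])=[C:5]([C:1](C2OCCO2)=[O:2])C1>>C1C[C:6](=[CH2:9])/[C:5](=[C:1](/C2OCCO2)[OH:2])C1`

One class holds both reactions shown: taken from left to right as drawn, either one is a [1,5] sigmatropic shift of hydrogen from a methyl group, cis to the carbonyl group, to the oxygen of an enone or enal, giving a dienol.

The two reactions differ in the group on C1: a 3-fluorophenyl group in the 3-fluorophenyl member, a 1,3-dioxolan-2-yl group in the 1,3-dioxolan-2-yl member. The left-hand side of each reaction is a ketone built on a five-membered carbocycle. Its ring carbons C5 and C6 are joined by a double bond; C5 bears the carbonyl carbon C1 with its oxygen O2, and C6 bears the methyl carbon C9, which holds H9. The right-hand side of each reaction is a dienol with a hydroxyl group on C1 and a methylene end at C9. For both members the right-hand side has the new bond H9-O2, and H9-C9 is lost. C9-C6 rises to a double bond, and C5-C1 rises to a double bond. C6-C5 drops to a single bond, and C1-O2 drops to a single bond. The changed group stands directly on C1, an atom whose bonds change, on each side of both reactions. In the 3-fluorophenyl member, C1 is attached to a carbon of the benzene ring, and the fluorine stands further off, on the ring carbon meta to that attachment. In the 1,3-dioxolan-2-yl member, C1 is attached to the ring carbon that lies between the two ring oxygens, and these oxygens stand one atom further off.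

Both reaction energies are defined alike: the difference between the reactant and the product, each at its lowest located minimum, with the left-hand side subtracted; the same structures, those optimised in the gas phase, are used in both media; lower means more negative or less positive, and a lower member is named only where the two differ by more than 1.0 kcal/mol; the four reaction energies are electronic energies, computed at B3LYP-D3(BJ)/def2-SVP.

Taken in the gas phase, the reaction energy is 12.1 kcal/mol in the 3-fluorophenyl member's case and 10.7 kcal/mol in the 1,3-dioxolan-2-yl member's: a difference of 1.4 kcal/mol, and the 1,3-dioxolan-2-yl member lies lower.

For the reaction energy in a conductor-like polarizable continuum model of toluene the calculation returns 12.7 kcal/mol for the 3-fluorophenyl member and 10.5 kcal/mol for the 1,3-dioxolan-2-yl member: the 1,3-dioxolan-2-yl member is lower in reaction energy by 2.2 kcal/mol.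

The difference, the 1,3-dioxolan-2-yl member's reaction energy less the 3-fluorophenyl member's, is itself a reaction energy: that of a formal exchange, the 1,3-dioxolan-2-yl member's reaction run forwards and the 3-fluorophenyl member's run backwards.

From the gas phase to the conductor-like model of toluene, +0.6 kcal/mol is the shift of the 3-fluorophenyl member's reaction energy and -0.2 kcal/mol that of the 1,3-dioxolan-2-yl member's: the difference goes from -1.4 kcal/mol to -2.2 kcal/mol, a change of 0.8 kcal/mol.

Within the class (148 counted pairs from 120 reactions), a reaction energy shifts by 0.5 kcal/mol in the median, a difference by 0.2 kcal/mol (sizes only); eight in ten differences change by 0.4 kcal/mol at most; for the 89 pairs that can be ranked in the gas phase, the ranking in the conductor-like model of toluene is the same in 86, reversed in none and too close to call in 3; the pairs counted for the class include this pair.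

Given a further pair from this class, the difference in the conductor-like model of toluene can be put equal to the one in the gas phase, a rule that is off by 0.4 kcal/mol or less eight times out of ten; the ranking is kept in 86 of 89 ranked pairs; for a single reaction energy the median shift is 0.5 kcal/mol: at least twice a difference's 0.2 kcal/mol; the counts compare one setting with the other and give no verdict on the continuum model.

This pair's own difference changes by 0.8 kcal/mol between the two settings, outside the rule's 0.4 kcal/mol; and the 1,3-dioxolan-2-yl member keeps the lower reaction energy from the gas phase to the conductor-like model of toluene.

How often such an estimate holds was counted on some computed cases of the class; for further cases it may hold less often.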